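The bonds to make and break stand in this drawing, `C[C:10](=[CH:5][CH-:2][N+:9](c1ccncc1)=[CH2:8])[CH3:4]>>C[C:10](/[CH:5]=[CH:2]\[N:9](c1ccncc1)[CH3:8])=[CH2:4]`: H4-C8 forms and H4-C4 breaks. As drawn, from left to right, this step is a [1,6] shift of hydrogen from a methyl group, cis to the dipole on the far carbon of the vinyl group, to the methylene end of a vinyl azomethine ylide, giving an N-methyl-1-aminodiene. What is the reactant? It is an overall neutral molecule with two formal charges: C2 carries the negative charge and N9 the positive one. N9 is double-bonded to C8, a methylene carbon, and it also bears a pyridine ring, joined through the ring carbon opposite the ring nitrogen. C2 bears one hydrogen and is joined to C5, and C5 is double-bonded to C10. C10 carries two methyl groups; C4 is the carbon of one of them, with H4 among its three hydrogens. What else changes along that chain? C4-C10 rises to a double bond, C10-C5 drops to a single bond, C5-C2 rises to a double bond, and N9-C8 drops to a single bond. And the product? It is an uncharged diene: C4 is now a terminal methylene carbon, C8 is a methyl carbon on N9, and the new C5-C2 double bond is drawn cis, with C10 and N9 on the same side of it. The two barriers told here count from the reactant at its lowest located minimum; in this class one molecule passes through the saddle point; all at B3LYP-D3(BJ)/def2-SVP in the gas phase, the geometries and harmonic frequencies too. The zero-point energy is the vibrational energy left at absolute zero; the saddle point's share less the starting point's is added to the electronic barrier. This step's barrier goes from 3.5 kcal/mol in electronic energy to 2.3 kcal/mol with zero-point energy: by -1.2 kcal/mol. Among 127 steps of this class the correction runs from -2.1 kcal/mol to -1.2 kcal/mol in four cases of five, with -1.6 kcal/mol as its median; the step told here lies at the upper end of that range. The class's lesson for a further step: electronic barrier less 1.6 kcal/mol for the barrier with zero-point energy; a margin of 0.5 kcal/mol covered at least four in five counted steps. For this step the median correction gives 1.9 kcal/mol, the computed barrier 2.3 kcal/mol: a gap of 0.4 kcal/mol, inside the margin.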